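Put the two starting materials side by side and one thing differs, the group on the ring: `CSC(=S)Oc1ccccc1C(=O)C(F)(F)F` carries a trifluoroacetyl group where `CSC(=S)Oc1ccccc1-c1ccc(Br)cc1` carries a 4-bromophenyl group. The trifluoroacetyl group is joined to the ring through its carbonyl carbon, the 4-bromophenyl group through a carbon of a second benzene ring. Everything else is identical, down to the methyl on sulfur.

The reaction, drawn for the trifluoroacetyl member, is `CS[C:5](=[S:8])[O:4][c:6]1ccccc1C(=O)C(F)(F)F>>CS[C:5]([S:8][c:6]1ccccc1C(=O)C(F)(F)F)=[O:4]`. The 4-bromophenyl member does the same thing on its own ring, `CS[C:5](=[S:8])[O:4][c:6]1ccccc1-c1ccc(Br)cc1>>CS[C:5]([S:8][c:6]1ccccc1-c1ccc(Br)cc1)=[O:4]`. Reading the labels, C6 is the ring carbon holding O4, and C5 is the carbon between O4 and the double-bonded S8. C6-S8 forms and C6-O4 breaks in the same step, while O4-C5 rises to a double bond and C5-S8 drops to a single bond. The aryl group has moved from oxygen to sulfur.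

The varied group sits on the ring carbon next to C6: beside an atom that gains and loses a bond, on no such atom itself. That leaves three plain questions. Does the group alter the barrier? Does it alter how far each bond at C6 has come at the transition state? Does it touch the energy of the whole step?

What follows is electronic energy at ωB97M-V/def2-TZVP on geometries from B3LYP-D3(BJ)/def2-SVP in the gas phase, with each barrier counted from the reactant at its lowest located minimum, wherever nothing else is named. For the barrier, from the 4-bromophenyl member to the trifluoroacetyl member the barrier in electronic energy above the reactant at its lowest located minimum at ωB97M-V/def2-TZVP//B3LYP-D3(BJ)/def2-SVP in the gas phase goes down by 6.1 kcal/mol, from 42.5 kcal/mol to 36.4 kcal/mol.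

Now the transition states, where the bond orders are of Wiberg's kind, in the IAO basis, at B3LYP-D3(BJ)/def2-SVP. The group sits beside the carbon where the sulfur arrives. The next thing to ask about is C6-S8: how far has it come? The share of its change in bond order that C6-S8 has made at the transition state of the 4-bromophenyl member, 51%, is smaller than that at the transition state of the trifluoroacetyl member, 60%. Then the bond that goes: how far has C6-O4 come? The share of its change in bond order that C6-O4 has made at the transition state of the 4-bromophenyl member, 56%, is larger than that at the transition state of the trifluoroacetyl member, 49%. Taking the two bonds at C6 as a pair, the two members are about the same in the mean share of their change in bond order that the two forming and breaking bonds have made and the synchronicity, all at the transition state. On the path as a whole, the transition state is central in both members.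

Where does the step end? The reaction energy in electronic energy between the reactant and the product, each at its lowest located minimum at ωB97M-V/def2-TZVP//B3LYP-D3(BJ)/def2-SVP in the gas phase for the 4-bromophenyl member, -13.8 kcal/mol, and that for the trifluoroacetyl member, -14.0 kcal/mol, are about the same.

One more look at the barriers, from the method behind the geometries: the barrier in electronic energy above the reactant at its lowest located minimum at B3LYP-D3(BJ)/def2-SVP in the gas phase for the 4-bromophenyl member, 40.8 kcal/mol, is higher than that for the trifluoroacetyl member, 36.7 kcal/mol.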